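Let us begin with what the forecaster could see, and what not. It has the structures, the bonds that change, the level and the medium in front of it. It has no number of the calculation. Nobody can read three things off a drawing: how high the climb is, how long the partial bonds are at the saddle point, and where on the path that saddle point lies. Those are the questions for the afternoon, and we put the same drawing on the board: `N#Cc1ccc([C:8]([CH2:4][CH2:9][CH:2]=[CH2:1])=[CH2:7])cc1>>N#Cc1ccc([C:8](=[CH2:4])[CH2:7][CH2:1][CH:2]=[CH2:9])cc1`. As drawn, from left to right, this step is a Cope rearrangement. The molecules on the two sides of this step are the same, though atoms have changed places: the step is degenerate.

Let us read the left side slowly, atom by atom. A benzene ring carries the cyano group at one position and C8 at the opposite position. C8 has a double bond to the methylene carbon C7 and a single bond to C4. From C4 the chain runs through C9 to C2, and C2 has a double bond to the end carbon C1. Now the right side. C1-C7 forms. C9-C4 breaks. C2-C9 rises to a double bond. C4-C8 rises to a double bond. C1-C2 drops to a single bond. C8-C7 drops to a single bond. The reacting atoms are C1, C2, C9, C4, C8 and C7, and the ring with its cyano group stays as drawn.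

Now we follow the forecaster's reasoning from this drawing alone. The forecaster reasoned that identical ends would put the transition state midway between them. It expected the forming and the breaking bond to have nearly equal lengths. The forecaster argued that the aryl group on C8 would conjugate with a radical centre at that carbon. It expected the cyano group to strengthen that conjugation somewhat. The forecaster concluded that both partial bonds would be shorter than in the unsubstituted parent. It also expected the barrier to sit under that of the parent.

We turn to the calculation and start with geometry, one bond at a time. The reacting atoms form a ring of six atoms at the saddle point, and the shape of that ring is a chair. For scale we write down the two bonds at their ends of the path: a C9-C4 distance of 1.54 Å at the reactant end of the path and a C1-C7 distance of 1.54 Å at the product end of the path. At the saddle point we take the forming bond, where the optimised structure has a C1-C7 distance of 1.77 Å at the transition state; the forecast of 1.95 Å for C1-C7 is 0.18 Å longer than the calculated value. The breaking bond comes next, with a C9-C4 distance of 1.78 Å; the forecast of 1.95 Å for C9-C4 is 0.17 Å longer than the calculated value. Side by side on the board, C1-C7 at the transition state, 1.77 Å, and C9-C4, 1.78 Å, are about the same.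

For a second measure of these bonds we fix the terms: bond orders are Wiberg bond orders in the IAO basis and charges are IAO charges, at B3LYP-D3(BJ)/def2-SVP. At the saddle point the calculation finds a bond order of 0.70 for C1-C7 at the transition state and a bond order of 0.69 for C9-C4. We go round the rest of the ring. At C2 stand a bond order of 1.30 for C2-C9 and a bond order of 1.29 for C1-C2. At C8 stand a bond order of 1.25 for C4-C8 and a bond order of 1.23 for C8-C7.

How far has each of the two drawn changes come? C1-C7 stands at 71% of its change in bond order, and C9-C4 stands at 31% of its change in bond order. The two forming and breaking bonds have made 51% of their change in bond order on average. Where does that leave the saddle point on the path? The blind forecast that the transition state would be central holds: the transition state is central. C1-C7 is further along than C9-C4 at the transition state, and along the path C1-C7 changes before C9-C4. The path has a single stage.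

The charges deserve a look, atom against atom, at the carbons of the new bond. We set C1 with a charge of -0.29 e at the reactant end of the path beside C1 with a charge of -0.24 e at the transition state. Likewise we set C7 with a charge of -0.29 e at the reactant end of the path beside C7 with a charge of -0.23 e at the transition state. At the carbons of the old bond we set C9 with a charge of -0.24 e at the reactant end of the path beside C9 with a charge of -0.24 e at the transition state. The last pair puts C4 with a charge of -0.23 e at the reactant end of the path beside C4 with a charge of -0.23 e at the transition state.

That leaves the energies, and here we fix the convention: unless something else is named, barriers are counted from the minimum at the reactant end of the path and given in electronic energy, in the gas phase, at ωB97M-V/def2-TZVP//B3LYP-D3(BJ)/def2-SVP. Onto the board goes a 0.0 kcal/mol reaction energy in electronic energy between the minima at the two ends of the path at ωB97M-V/def2-TZVP//B3LYP-D3(BJ)/def2-SVP in the gas phase. We try the continuum media next, one after the other. To begin, the barrier, counted from the reactant at its lowest located minimum, moves by 0.4 kcal/mol on the way from the gas phase into a conductor-like polarizable continuum model of toluene, at B3LYP-D3(BJ)/def2-SVP, in electronic energy: the two values count as about the same. Next, the barrier, counted from the reactant at its lowest located minimum, falls by 1.6 kcal/mol on the way from the gas phase into the SMD (solvation model based on density) continuum model of toluene, at B3LYP-D3(BJ)/def2-SVP, in electronic energy. Then, the barrier, counted from the reactant at its lowest located minimum, moves by 0.8 kcal/mol on the way from the gas phase into a conductor-like polarizable continuum model of acetonitrile, at B3LYP-D3(BJ)/def2-SVP, in electronic energy: the two values count as about the same. And finally, the barrier, counted from the reactant at its lowest located minimum, falls by 2.1 kcal/mol on the way from the gas phase into the SMD (solvation model based on density) continuum model of acetonitrile, at B3LYP-D3(BJ)/def2-SVP, in electronic energy.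

Now comes the height of the climb across the five methods: the barrier in electronic energy above the minimum at the reactant end of the path in the gas phase, always with the saddle point and the minima on both sides as optimised at B3LYP-D3(BJ)/def2-SVP, comes to 29.0 kcal/mol at B3LYP-D3(BJ)/def2-SVP, 30.7 kcal/mol at B3LYP-D3(BJ)/def2-TZVP, 26.5 kcal/mol at PBE0-D3(BJ)/def2-SVP, 34.2 kcal/mol at ωB97X-D/6-311+G(d,p) and 36.2 kcal/mol at ωB97M-V/def2-TZVP. The blind forecast of 29.5 kcal/mol for the barrier in electronic energy above the minimum at the reactant end of the path at ωB97M-V/def2-TZVP//B3LYP-D3(BJ)/def2-SVP in the gas phase lies 6.7 kcal/mol under the calculated value.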